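`CS[C@@]1(C)C[C@H:9]2[CH:8]=[CH:1][C@@H:3]1[C:4](=O)[O:2]2`

The lactone bridge of the reactant spans a six-membered ring. C3 carries the carbonyl carbon C4 and stands next to a quaternary ring carbon that bears a methylthio group and a methyl group. C9 carries the ring oxygen O2 and stands next to a methylene group. C8 and C1 share the double bond of the ring, with C8 attached to C9 and C1 attached to C3. The step as drawn is `CS[C@@]1(C)C[C@H:9]2[CH:8]=[CH:1][C@@H:3]1[C:4](=O)[O:2]2>>O=[C:4]=[O:2].CS[C@@]1(C)C[CH:9]=[CH:8][CH:1]=[CH:3]1`. As drawn, from left to right, this step is a retro-Diels-Alder loss of carbon dioxide from the bicyclic adduct of a 2-pyrone and an alkene. C3-C4 and C9-O2 break, C1-C8 drops to a single bond, C3-C1 and C8-C9 rise to double bonds, and O2-C4 rises to a double bond. C4 leaves with O2 and the carbonyl oxygen as carbon dioxide, and the six-membered ring remains as a conjugated diene.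

The forecaster reasoned that lactone extrusions of this kind needed heating but ran cleanly. It expected weak help from the sulfur and the bicyclic framework to bring the barrier below that of a bare bicyclic lactone. The forecaster reasoned that the second pi bond of carbon dioxide, the new diene and the opening of the bicyclic framework would outweigh the two broken sigma bonds. It expected a net release of energy.

From here on, energies are given in electronic energy at ωB97M-V/def2-TZVP//B3LYP-D3(BJ)/def2-SVP in the gas phase and a barrier is counted from the reactant at its lowest located minimum, unless something else is named. The calculation arrives at a 37.4 kcal/mol barrier in electronic energy above the reactant at its lowest located minimum at ωB97M-V/def2-TZVP//B3LYP-D3(BJ)/def2-SVP in the gas phase. The blind forecast of 32.0 kcal/mol for the barrier in electronic energy above the reactant at its lowest located minimum at ωB97M-V/def2-TZVP//B3LYP-D3(BJ)/def2-SVP in the gas phase proved 5.4 kcal/mol too low. A second starting point for the count yields a 35.8 kcal/mol barrier in electronic energy above the minimum at the reactant end of the path at ωB97M-V/def2-TZVP//B3LYP-D3(BJ)/def2-SVP in the gas phase.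

The level of theory is the next thing to vary. One set of structures, the saddle point and the minima on both sides as optimised at B3LYP-D3(BJ)/def2-SVP, gives a barrier in electronic energy above the reactant at its lowest located minimum in the gas phase of 30.7 kcal/mol at B3LYP-D3(BJ)/def2-SVP, 28.0 kcal/mol at B3LYP-D3(BJ)/def2-TZVP, 35.5 kcal/mol at ωB97X-D/def2-TZVP and 37.4 kcal/mol at ωB97M-V/def2-TZVP. Step by step, in electronic energy in the gas phase, the change from B3LYP-D3(BJ)/def2-SVP to B3LYP-D3(BJ)/def2-TZVP//B3LYP-D3(BJ)/def2-SVP lowers the barrier, counted from the reactant at its lowest located minimum, by 2.7 kcal/mol. In the other direction, in electronic energy in the gas phase, the change from B3LYP-D3(BJ)/def2-SVP to ωB97X-D/def2-TZVP//B3LYP-D3(BJ)/def2-SVP raises the barrier, counted from the reactant at its lowest located minimum, by 4.8 kcal/mol.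

Continuum models of a solvent come last among the variations. The barrier, counted from the reactant at its lowest located minimum, falls by 2.3 kcal/mol on the way from the gas phase into a conductor-like polarizable continuum model of acetonitrile, at B3LYP-D3(BJ)/def2-SVP, in electronic energy, and the barrier, counted from the reactant at its lowest located minimum, falls by 2.0 kcal/mol on the way from the gas phase into the SMD (solvation model based on density) continuum model of acetonitrile, at B3LYP-D3(BJ)/def2-SVP, in electronic energy. The barrier, counted from the reactant at its lowest located minimum, falls by 1.1 kcal/mol on the way from the gas phase into a conductor-like polarizable continuum model of toluene, at B3LYP-D3(BJ)/def2-SVP, in electronic energy, and the barrier, counted from the reactant at its lowest located minimum, moves by 0.9 kcal/mol on the way from the gas phase into the SMD (solvation model based on density) continuum model of toluene, at B3LYP-D3(BJ)/def2-SVP, in electronic energy: the two values count as about the same.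

What remains is where the step leads. The path closes with a reaction energy that comes to -9.4 kcal/mol in electronic energy between the minima at the two ends of the path at ωB97M-V/def2-TZVP//B3LYP-D3(BJ)/def2-SVP in the gas phase. Beside it stands a reaction energy that comes to -13.6 kcal/mol in electronic energy between the minima at the two ends of the path at B3LYP-D3(BJ)/def2-SVP in the gas phase. The calculation also holds a reaction energy that comes to -3.8 kcal/mol in electronic energy between the separate, relaxed molecules of the two sides at ωB97M-V/def2-TZVP//B3LYP-D3(BJ)/def2-SVP in the gas phase. The blind forecast of -12.0 kcal/mol for the reaction energy in electronic energy between the separate, relaxed molecules of the two sides at ωB97M-V/def2-TZVP//B3LYP-D3(BJ)/def2-SVP in the gas phase proved 8.2 kcal/mol too low.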